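Two bonds have to be made in `CC[C:7]#[N+:2][O-:1].C[C:4](C(F)(F)F)=[CH2:6]>>CC[C:7]1=[N:2][O:1][CH2:6][C@:4]1(C)C(F)(F)F`: C7-C4 and O1-C6. Nothing is drawn as broken outright. C4-C6, double in the alkene, drops to a single bond. C7-N2, triple as drawn, stands as a double bond in the ring of the product. C7 carries the ethyl group, and its new partner C4 carries the methyl and the trifluoromethyl group. O1 stays attached to N2 and takes on the methylene end, C6.

As drawn, from left to right, this step is a 1,3-dipolar cycloaddition of a nitrile oxide to an alkene.

What stands between the two sides? The calculation locates a saddle point, optimised together with the minima on both sides at B3LYP-D3(BJ)/def2-SVP. At that saddle point the reacting atoms form a ring of five atoms. Every other level named below is a single point on those same geometries.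

How high does the saddle point stand above the two molecules at the level of the geometries? What follows is electronic energy at B3LYP-D3(BJ)/def2-SVP in the gas phase, with each barrier counted from the separated molecules, wherever nothing else is named. The step has a barrier that comes to 9.3 kcal/mol above the separated molecules, in electronic energy at B3LYP-D3(BJ)/def2-SVP in the gas phase.

What do the other levels give for this same saddle point? Single points on the optimised structures yield a barrier that comes to 17.0 kcal/mol above the separated molecules, in electronic energy at B3LYP/def2-SVP//B3LYP-D3(BJ)/def2-SVP in the gas phase. The next level brings a barrier that comes to 17.2 kcal/mol above the separated molecules, in electronic energy at M06-2X/def2-TZVP//B3LYP-D3(BJ)/def2-SVP in the gas phase. The remaining level brings a barrier that comes to 16.9 kcal/mol above the separated molecules, in electronic energy at ωB97X-D/def2-TZVP//B3LYP-D3(BJ)/def2-SVP in the gas phase.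

And the step as a whole, from the two molecules to the ring? The level of the geometries assigns it a -42.1 kcal/mol reaction energy between the separate, relaxed molecules of the two sides, in electronic energy at B3LYP-D3(BJ)/def2-SVP in the gas phase. The single points, in the same order, begin with a -34.4 kcal/mol reaction energy between the separate, relaxed molecules of the two sides, in electronic energy at B3LYP/def2-SVP//B3LYP-D3(BJ)/def2-SVP in the gas phase. Then comes a -43.9 kcal/mol reaction energy between the separate, relaxed molecules of the two sides, in electronic energy at M06-2X/def2-TZVP//B3LYP-D3(BJ)/def2-SVP in the gas phase. The series closes with a -42.8 kcal/mol reaction energy between the separate, relaxed molecules of the two sides, in electronic energy at ωB97X-D/def2-TZVP//B3LYP-D3(BJ)/def2-SVP in the gas phase.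

How far does each single-point barrier stand from the barrier at the level of the geometries? Taking the levels in the same order, from B3LYP-D3(BJ)/def2-SVP to B3LYP/def2-SVP//B3LYP-D3(BJ)/def2-SVP the barrier, counted from the separated molecules, rises by 7.7 kcal/mol; both barriers are in electronic energy in the gas phase. Next, from B3LYP-D3(BJ)/def2-SVP to M06-2X/def2-TZVP//B3LYP-D3(BJ)/def2-SVP the barrier, counted from the separated molecules, rises by 7.9 kcal/mol; both barriers are in electronic energy in the gas phase. Finally, from B3LYP-D3(BJ)/def2-SVP to ωB97X-D/def2-TZVP//B3LYP-D3(BJ)/def2-SVP the barrier, counted from the separated molecules, rises by 7.6 kcal/mol; both barriers are in electronic energy in the gas phase.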